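`[CH:3]#[N+:5][S-:2].CC[CH:4]=[C:1](C)C>>CC[C@H:4]1[CH:3]=[N:5][S:2][C:1]1(C)C`

`N#CC[C:3]#[N+:5][S-:2].CC[CH:4]=[C:1](C)C>>CC[C@@H:4]1[C:3](CC#N)=[N:5][S:2][C:1]1(C)C`

The two reactions shown share their class: either one, taken from left to right as drawn, is a 1,3-dipolar cycloaddition of a nitrile sulfide to an alkene.

One substituent separates the two drawings: C3 bears a hydrogen atom in the hydrogen member and a cyanomethyl group in the cyanomethyl member. On the left-hand side of each reaction stand two molecules. One is the nitrile sulfide, with C3 triple-bonded to N5, N5 bonded to S2, a positive formal charge on N5 and a negative formal charge on S2. The other is the alkene, with a double bond between C4 and C1; C4 bears an ethyl group and a hydrogen atom, and C1 bears two methyl groups. On the right-hand side stands one neutral molecule with a ring of five atoms: C1, S2, N5, C3 and C4. The right-hand side has two bonds that the left-hand side lacks: C3-C4 and S2-C1. C3-N5 is a double bond there, and C4-C1 drops to a single bond. The changed group stands directly on C3 on both sides, an atom whose bonds change. On the left, C3 is the carbon of the triple bond; on the right, it is the ring carbon double-bonded to N5 and joined to C4. A methylene carbon links the cyanomethyl group to C3, and the cyano group is bonded to that methylene carbon.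

Either member's reaction energy is a difference between the separate, relaxed molecules of the two sides: right-hand side less left-hand side; the same structures, those optimised at B3LYP-D3(BJ)/def2-SVP, are used at both levels; neither the kind of energy nor the medium changes: each number is an electronic reaction energy in the gas phase; lower means more negative or less positive, and a lower member is named only where the two differ by more than 1.0 kcal/mol.

At M06-2X/def2-TZVP the reaction energy of the hydrogen member is -47.2 kcal/mol and that of the cyanomethyl member -52.6 kcal/mol; the cyanomethyl member's reaction energy is the lower of the two, by 5.4 kcal/mol.

At ωB97M-V/def2-TZVP the hydrogen member shows a reaction energy of -52.3 kcal/mol, the cyanomethyl member one of -58.5 kcal/mol; the two differ by 6.2 kcal/mol, with the cyanomethyl member the lower.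

The difference, the cyanomethyl member's reaction energy less the hydrogen member's, is what a formal exchange would cost or give: the cyanomethyl member's reaction forwards together with the hydrogen member's backwards.

The hydrogen member's reaction energy shifts by -5.1 kcal/mol between M06-2X/def2-TZVP and ωB97M-V/def2-TZVP; the cyanomethyl member's shifts by -5.9 kcal/mol; with its sign, the difference is -5.4 kcal/mol before and -6.2 kcal/mol after the change, 0.8 kcal/mol apart.

For 1,143 counted pairs from 638 reactions of the class, the median sizes are 6.0 kcal/mol for the shift of a reaction energy and 0.4 kcal/mol for the change of a difference; in eight pairs out of ten the change stays at 0.8 kcal/mol or less; a lower member is named at M06-2X/def2-TZVP in 896 pairs; at ωB97M-V/def2-TZVP that member stays lower in 829, gives way in none, and the call is too close in 67; this pair was itself counted for the class.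

For a pair of the class that was not counted, carry the difference at M06-2X/def2-TZVP over unchanged; eight times out of ten the difference at ωB97M-V/def2-TZVP lies within 0.8 kcal/mol of that; in 829 of the 896 ranked pairs the lower member stays the same; a difference changes by 0.4 kcal/mol in the median, a reaction energy on its own shifts by 6.0 kcal/mol: at least twice as much; whether either level is right in itself, these counts do not say.

This pair's own difference changes by 0.8 kcal/mol between the two settings, within the rule's 0.8 kcal/mol; at M06-2X/def2-TZVP as at ωB97M-V/def2-TZVP, the lower reaction energy belongs to the cyanomethyl member.

How often such an estimate holds was counted on some computed cases of the class; for further cases it may hold less often.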